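Only structures were open to the forecaster: the drawn reaction, the bonds that change, the level and the medium, with every number of the calculation hidden. The reaction as drawn is `[CH:7](=[O:6])c1c(OCCOc2ccc([C@H](C)CC)cc2)c(Cl)cc(c1)Cl.O=C([OH:9])[C@H]1[N:10]([C:2]2=[CH:8]COCC2)CCC1>>C(C)[C@H](c1ccc(cc1)OCCOc1c(cc(Cl)cc1Cl)[C@H:7]([C@@H:8]1COCC/[C:2]1=[N+:10]1\[C@@H](CCC1)C([O-:9])=O)[OH:6])C`. As drawn, the step is an addition of a proline enamine to an aldehyde. The substrate carries an aldehyde group on a ring with two chlorines, and an ether chain of two carbons links that ring to a second ring bearing a sec-butyl group. In the pyranone proline enamine, N10 belongs to the five-membered proline ring and is bonded to C2, which forms a double bond with C8 in the six-membered ring holding the ether oxygen. The carboxylic acid group of the proline ring carries H9 on O9. Two bonds form, C7-C8 and O6-H9, and H9-O9 breaks. C2-C8 becomes single, N10-C2 becomes a double bond and C7-O6 drops to a single bond. The product is drawn with a formal positive charge on N10, a formal negative charge on O9 and a hydroxyl group on C7.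

The forecaster reasoned that separated charges would be poorly tolerated in the gas phase. It expected the proton to accompany formation of the carbon-carbon bond. The forecaster assumed that the acid proton would be aimed at O6 in the reactants. The forecaster expected the two chlorines to raise the electrophilicity of the aldehyde, with conjugation and ether donation offsetting this. The forecaster judged that the ring oxygen should slightly reduce the nucleophilicity of C8 through induction. The forecaster argued that activation by the acid should lower the cost, while a close ion pair would only partly compensate the charge separation. From this balance the forecaster inferred a value for the barrier. The forecaster pictured O6 at the saddle as strongly basic and the carboxylate as a good leaving base. The proton should then sit near the middle, well stretched from a normal hydroxyl length. The forecaster expected H9 to remain marginally closer to O9 because the carbon-carbon bond would be incomplete.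

OrbMol v2 (a neural network potential) provided energies and structures. Gas-phase electronic energy is meant, counted from the partners' complex. The computation yields a 13.2 kcal/mol barrier. The blind guess of 14.0 kcal/mol for the barrier turned out 0.8 kcal/mol too high. The step carries a 1.3 kcal/mol reaction energy from start to end of the path. The start is one located arrangement of the partners, in one conformer, which need not be the lowest.

Now the geometry of the saddle point, and the bonds around the new carbon-carbon contact. The bond orders are Wiberg values, computed with GFN2-xTB. The optimised structure has C7-C8 with a bond order of 0.49 in the transition structure and C7-C8 at 1.92 Å in the transition state. The product has C7-C8 of length 1.59 Å at the product end. The enamine unit of the saddle point shows C2-C8 with a bond order of 1.27 at the saddle and N10-C2 with a bond order of 1.42. The aldehyde unit there shows C7-O6 with a bond order of 1.36.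

The proton comes next. The hydroxyl group of the product has O6-H9 of length 0.99 Å at the end of the path. The saddle point has O6-H9 with a bond order of 0.21 in the transition state and O6-H9 at 1.41 Å at the saddle point. The forecast of 1.25 Å for O6-H9 came out 0.16 Å too short. On the acid side, the reactant has H9-O9 at 0.98 Å at the path's reactant end. The saddle point has H9-O9 with a bond order of 0.62 in the transition state and H9-O9 at 1.06 Å at the saddle. H9-O9 at the saddle, 1.06 Å, is shorter than O6-H9, 1.41 Å. The blind guess of 1.18 Å for H9-O9 in the transition structure proved 0.12 Å too long. The potential aims to copy ωB97M-V/def2-TZVPD. One shift fitted to DFT on steps of this kind lowered the energy of the saddle point by three tenths of a kcal/mol. The electronic energies include no zero-point energy, and a hydrogen moves in this step.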